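Read the groups around the reacting atoms off this reaction as drawn: `[NH:7]=[CH2:5].C=[C:1](C)[CH:8](NC)[NH2:9]>>[H]/[N:9]=[CH:8]/NC.C=[C:1](C)[CH2:5][NH2:7]`. Sorted by what happens to the bonds, this step stands with steps that start from two molecules, from a public data set, recomputed at one level, in which likewise a carbon-carbon bond forms, a hydrogen-nitrogen bond forms, a carbon-carbon bond breaks, a hydrogen-nitrogen bond breaks, a carbon-nitrogen single bond becomes a double bond and a carbon-nitrogen double bond becomes a single bond. Of a structure only the changing bonds, and which of them have an atom in common, decide on membership; 10 non-hydrogen atoms is the largest member's size.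

What sits on C1? A methyl group and a methylene end joined by a double bond, and C1 is also bonded to C8. And on C8? One hydrogen, a methylamino group and the amino nitrogen N9, which carries two hydrogens, one of them H9. The partner is an imine: C5 is a methylene carbon double-bonded to N7, and N7 bears one hydrogen.

Which bonds must change? C5-C1 forms and C1-C8 breaks, so C5 takes the place of C8 on C1. H9 changes nitrogen: H9-N9 breaks and N7-H9 forms. C8-N9 rises to a double bond, and C5-N7 drops to a single bond. At the saddle point the reacting atoms form a ring of six atoms: C5, C1, C8, N9, H9 and N7.

What is new in the products? C1 now bears C5, a methylene carbon that carries the amino group of N7 with its two hydrogens, and C8 bears a doubly bonded N9 with one hydrogen.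

B3LYP-D3(BJ)/def2-SVP, gas phase, for energies, geometries and harmonic frequencies alike; in this class two molecules meet at the saddle point, and both barriers count from the separated molecules. No vibration is ever at rest; what all of them keep at absolute zero is the zero-point energy, and its change enters the barrier. A correction of -0.7 kcal/mol leads from this step's barrier of 48.0 kcal/mol in electronic energy to 47.3 kcal/mol with zero-point energy. 91 steps counted for the class: a median correction of -1.6 kcal/mol, four in five between -3.0 kcal/mol and -0.1 kcal/mol; this step's correction lies inside that range. With only the electronic barrier of a further step in hand: take off 1.6 kcal/mol, keep 1.5 kcal/mol as margin; at least four of five counted steps lay inside. Tried on this step: 48.0 kcal/mol with 1.6 kcal/mol taken off comes to 46.4 kcal/mol; the calculation gives 47.3 kcal/mol: 0.9 kcal/mol off, inside the margin. B3LYP-D3(BJ)/def2-SVP puts this step's electronic barrier too low: on the same geometries ωB97M-V/def2-TZVP gives 62.1 kcal/mol.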